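`C/[C:3](=[CH:5]/[C:6](C(F)(F)F)=[O:9])[O:1][C:4](=O)c1ccc(C#N)cc1`

Notes to self, reading the drawing: C3 carries a methyl group and the ester oxygen O1, C6 carries a trifluoromethyl group and the ketone oxygen O9, and C5, with its one hydrogen, sits between them. The step as drawn: `C/[C:3](=[CH:5]/[C:6](C(F)(F)F)=[O:9])[O:1][C:4](=O)c1ccc(C#N)cc1>>C[C:3](/[CH:5]=[C:6](/C(F)(F)F)[O:9][C:4](=O)c1ccc(C#N)cc1)=[O:1]`.

The step drawn here, read from left to right, is a 1,5-shift of an acyl group between the two oxygens of an enol ester of a 1,3-dicarbonyl compound.

The acyl group here is an aroyl unit. Its carbonyl carbon C4 bears a doubly bonded oxygen and a benzene ring, and that ring has a cyano group para to C4. In the reactant, C4 is bonded to O1, and O1 is bonded to the enol carbon C3. C3 is double-bonded to C5, and C5 is single-bonded to C6, which is double-bonded to O9. So O1, C3, C5, C6 and O9 make an unbroken chain of five atoms, with C4 attached at the O1 end. As drawn, O1 and C6 stand cis on the C5-C3 double bond. Reactant and product are isomers.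

One bond forms and one breaks: O9-C4 forms and O1-C4 breaks. C6-C5 rises to a double bond and C3-O1 rises to a double bond. O9-C6 drops to a single bond and C5-C3 drops to a single bond.

In the product, `C[C:3](=[O:1])/[CH:5]=[C:6](\[O:9][C:4](=O)c1ccc(C#N)cc1)C(F)(F)F`, C3 now bears a ketone oxygen beside its methyl group, and C6 bears the ester oxygen beside its trifluoromethyl group. C4 is an ester carbon on both sides, now attached through O9. C3 and O9 stand cis on the new C6-C5 double bond.

Counted from the reactant at its lowest located minimum; in this class one molecule passes through the saddle point; all at B3LYP-D3(BJ)/def2-SVP in the gas phase, the geometries and harmonic frequencies too. The energy that vibrations keep at absolute zero, the zero-point energy, differs between starting point and saddle point: that difference is added. In electronic energy 15.7 kcal/mol, with zero-point energy 14.8 kcal/mol: this reaction's correction comes to -0.9 kcal/mol. Four in five of 213 counted reactions of the class show a correction from -0.9 kcal/mol to -0.3 kcal/mol, median -0.5 kcal/mol. Taking 0.5 kcal/mol off the electronic barrier of each of these reactions gave the one with zero-point energy to within 0.4 kcal/mol in at least four cases in five: the margin to keep. For this reaction the median correction gives 15.2 kcal/mol, the computed barrier 14.8 kcal/mol: a gap of 0.4 kcal/mol, inside the margin.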